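`[BH3-:4][NH3+:8].COC[N:5]=[C:9](C)C>>[BH2:4][NH2:8].COC[NH:5][CH:9](C)C`

`[BH3-:4][NH3+:8].COC(=O)C[N:5]=[C:9](C)C>>[BH2:4][NH2:8].COC(=O)C[NH:5][CH:9](C)C`

Taken from left to right as drawn, the one reaction is a transfer of two hydrogens from an amine borane to an imine and so is the other.

The single change between the two structures lies on the imine: where the methoxymethyl member has a methoxymethyl group on N5, the (methoxycarbonyl)methyl member has a (methoxycarbonyl)methyl group. On the left-hand side of each reaction stand the amine borane, with a formal negative charge on B4 and a formal positive charge on N8, and the imine, whose N5 is double-bonded to C9 and whose C9 carries two methyl groups. On the right-hand side stand the compound of B4 and N8, uncharged as drawn, with two hydrogens on each of these atoms, and an amine in which N5 bears the former H8 and C9 bears the former H4. In both reactions H8-N5 forms and H4-C9 forms, H8-N8 breaks and B4-H4 breaks, and C9-N5 drops to a single bond. The varied group sits on N5, an atom whose bonds change, on the left-hand side and on the right-hand side alike, and each group is joined to N5 through a methylene carbon. Beyond that carbon the methoxymethyl group has a methoxy oxygen, and the (methoxycarbonyl)methyl group has a carbonyl carbon that bears a methoxy group. These atoms stand two bonds from N5, further off from the reacting atoms.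

Right-hand side less left-hand side, taken between the separate, relaxed molecules of the two sides: that is either member's reaction energy; the same structures, those optimised in the gas phase, are used in both media; reaction energies are ranked with their signs, the more negative being the lower, and not ranked at 1.0 kcal/mol or less apart; the level B3LYP-D3(BJ)/def2-SVP and electronic energy are common to the four reaction energies.

In the gas phase the reaction energy of the methoxymethyl member is -29.1 kcal/mol and that of the (methoxycarbonyl)methyl member -27.9 kcal/mol: a difference of 1.2 kcal/mol, and the methoxymethyl member lies lower.

The methoxymethyl member's reaction energy in a conductor-like polarizable continuum model of toluene amounts to -21.9 kcal/mol, the (methoxycarbonyl)methyl member's to -21.4 kcal/mol: a difference of 0.5 kcal/mol, too close to call.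

The difference, the (methoxycarbonyl)methyl member's reaction energy less the methoxymethyl member's, is what a formal exchange would cost or give: the (methoxycarbonyl)methyl member's reaction forwards together with the methoxymethyl member's backwards.

Between the gas phase and the conductor-like model of toluene the shifts in reaction energy are +7.2 kcal/mol for the methoxymethyl member, +6.5 kcal/mol for the (methoxycarbonyl)methyl member; the difference between the two changes by 0.7 kcal/mol, from +1.2 kcal/mol to +0.5 kcal/mol.

Within the class (151 counted pairs from 125 reactions), the median sizes are 6.0 kcal/mol for the shift of a reaction energy and 0.3 kcal/mol for the change of a difference; in eight pairs out of ten the change stays at 0.6 kcal/mol or less; a lower member can be named in the gas phase in 95 pairs: in the conductor-like model of toluene the same member is lower in 93, the other in none, and the call is too close in 2; this pair is part of that count.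

On a further pair from this class, take the difference in the conductor-like model of toluene to be its value in the gas phase: within 0.6 kcal/mol of that value eight times out of ten; the ranking is kept in 93 of 95 ranked pairs; for a single reaction energy the median shift is 6.0 kcal/mol, two times the difference's 0.3 kcal/mol or more; agreement between the two settings is counted; the accuracy of the continuum model is a separate matter.

Held against that rule, this pair's difference changes by 0.7 kcal/mol, outside the rule's 0.6 kcal/mol; the ranking that can be given in the gas phase, with the methoxymethyl member lower, is too close to call in the conductor-like model of toluene.

How often such an estimate holds was counted on some computed cases of the class; for further cases it may hold less often.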